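Notes for later, nitrone plus imine. What sits on and next to the reacting atoms, as drawn: `C=C/[CH:3]=[N+:9](/C)[O-:2].C/[CH:4]=[N:7]/C>>C=C[C@@H:3]1[N:9](C)[O:2][C@@H:4](C)[N:7]1C`. The step drawn here, read from left to right, is a 1,3-dipolar cycloaddition of a nitrone to an imine.

The nitrone `C=C/[CH:3]=[N+:9](/C)[O-:2]` has a vinyl group on C3, and C3 also bears one hydrogen and is double-bonded to N9. N9 holds a methyl group and the formal positive charge. O2 is a terminal oxygen, singly bonded to N9, and holds the formal negative charge. The imine `C/[CH:4]=[N:7]/C` is neutral: C4 bears a methyl group and one hydrogen, N7 bears a methyl group, and the two atoms are joined by a double bond.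

Now the bond changes. Two bonds form: C3-N7 joins the nitrone carbon to the imine nitrogen, and O2-C4 joins the nitrone oxygen to the imine carbon. C3-N9 drops to a single bond, and N7-C4 drops to a single bond. The vinyl double bond is drawn the same on both sides of the arrow, and the methyl groups stay where they are. At the saddle point, C3, N7, C4, O2 and N9 form a ring of five atoms, and the transition state is endo.

The product `C=C[C@@H:3]1[N:9](C)[O:2][C@@H:4](C)[N:7]1C` has a new ring of five atoms, holding one oxygen and two nitrogens, and it carries zero formal charges. C3 and C4 are drawn as stereocentres, each with one hydrogen; C3 keeps the vinyl group and now bears N7, N7 also bears C4 and its methyl group, and O2 links N9 and C4.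

On geometries from B3LYP-D3(BJ)/def2-SVP throughout: electronic energies in the gas phase, with barriers from the separated molecules. From B3LYP/def2-SVP to B3LYP-D3(BJ)/def2-SVP this step's barrier goes from 27.0 kcal/mol to 18.0 kcal/mol: by -9.0 kcal/mol. Of its class 47 steps are computed alike: for them that move has a median of -8.0 kcal/mol, and eight of ten lie between -8.9 kcal/mol and -6.7 kcal/mol: this step lies under the lower end of that span. In eight of ten or more of these steps the class's median, added to the barrier at B3LYP/def2-SVP, gave the barrier at B3LYP-D3(BJ)/def2-SVP to within 1.3 kcal/mol: on a next step of the class computed alike allow for that much. This step's own sum, 19.0 kcal/mol, misses its barrier at B3LYP-D3(BJ)/def2-SVP by 1.0 kcal/mol: within the allowance; the allowance is the longer of the span's two sides, so a step beyond the span's nearer end can still lie within the allowance; taken as it is, the barrier at B3LYP/def2-SVP misses that at B3LYP-D3(BJ)/def2-SVP by 9.0 kcal/mol; this step is one of the 47 steps counted.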